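All that lay before the forecaster were the drawn structures and the changing bonds, with no number from the calculation. The structures are `[CH2:7]=[CH:6][O:1][C@H:2](C)[C:4]#[C:9]c1ccccc1` and `C[CH:2]=[C:4]=[C:9]([CH2:7][CH:6]=[O:1])c1ccccc1`. They show C7-C9 forming and O1-C2 breaking; C6-O1 rises to a double bond, C2-C4 rises to a double bond, C4-C9 drops to a double bond, and C7-C6 drops to a single bond. The atoms O1, C2, C4, C9, C7 and C6 make up a ring of six at the transition state. What stayed hidden is what a careful reader has to ask for: how long the two key bonds are at that point, how far each has come, and how high the barrier stands.

The forecaster reasoned that the methyl group on C2 would let the carbon-oxygen bond loosen comfortably. It expected the phenyl group on C9 to lower the barrier a little through conjugation. It reasoned that the stiffness of the alkyne would keep the barrier in the usual range for this reaction family, and that the allene being formed would do the same. The forecaster pictured a transition state with a long forming bond and a stretched breaking bond. It expected the small linear alkyne carbon to bring the forming bond slightly closer than in an alkene case. It concluded that the transition state would sit centrally and that both bonds would be partly made and broken to comparable degrees.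

What must be known about the geometry? Start with the new bond: how long is it at the saddle point? The optimised structure has C7-C9 at 2.31 Å at the transition state. The forecast of 2.20 Å for C7-C9 came out 0.11 Å too short, which counts as a hit. For scale, the path closes with C7-C9 at 1.52 Å at the product end of the path.

And the bond that goes? The path opens with O1-C2 at 1.43 Å at the reactant end of the path, and the saddle point has O1-C2 at 1.91 Å at the transition state. The forecast of 1.95 Å for O1-C2 came out 0.04 Å too long, which counts as a hit.

How much bonding remains at those distances? Here the bond orders are of Wiberg's kind, in the IAO basis and the charges are IAO charges, at B3LYP-D3(BJ)/def2-SVP. The computed saddle point carries C7-C9 with a bond order of 0.28 at the transition state and O1-C2 with a bond order of 0.42. What of the four remaining bonds of the ring? The same structure has C6-O1 with a bond order of 1.38 and C2-C4 with a bond order of 1.38. Beside them stand C7-C6 with a bond order of 1.53 and C4-C9 with a bond order of 2.36.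

A bond order needs its two ends for comparison, so the next thing to ask is how far each bond has travelled. C7-C9 has made 28% of its change in bond order, and O1-C2 has made 55% of its change in bond order. That progress is less even than the comparable degrees the forecaster expected. The two forming and breaking bonds have made 41% of their change in bond order on average.

Where, then, does the transition state sit? The blind forecast that the transition state would be central holds: this is a central transition state. At the transition state, O1-C2 is further along than C7-C9, with a synchronicity of 0.68 at the transition state. Is there anything on the way between the two ends? The path has a single stage.

That leaves the energy, and an energy means little until its terms are fixed. Here the level is ωB97M-V/def2-TZVP//B3LYP-D3(BJ)/def2-SVP in the gas phase and the energies are given in electronic energy, unless something else is named; a barrier is counted from the reactant at its lowest located minimum. The step as a whole comes with a -18.1 kcal/mol reaction energy in electronic energy between the separate, relaxed molecules of the two sides at ωB97M-V/def2-TZVP//B3LYP-D3(BJ)/def2-SVP in the gas phase.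

How high is the pass that has to be crossed on the way there? The calculation arrives at a barrier in electronic energy above the reactant at its lowest located minimum at ωB97M-V/def2-TZVP//B3LYP-D3(BJ)/def2-SVP in the gas phase that comes to 33.6 kcal/mol. The blind forecast of 27.0 kcal/mol for the barrier in electronic energy above the reactant at its lowest located minimum at ωB97M-V/def2-TZVP//B3LYP-D3(BJ)/def2-SVP in the gas phase came out 6.6 kcal/mol too low.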